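Question: how high is the barrier of this step, and on what does the number depend?

In `[CH2:4]=[N+:2]=[N-:9].CC(C)[C:3]#[C:7]C>>CC(C)[C:3]1=[C:7](C)[N:9]=[N:2][CH2:4]1`, the alkyne carbon C3 bears an isopropyl group and the alkyne carbon C7 bears a methyl group, while the diazo unit offers the methylene carbon C4 at one end and the terminal nitrogen N9 at the other, with N2 between them. The new bonds are C4-C3 and N9-C7, and they close a ring of five atoms in which C4-N2 drops to a single bond and C3-C7 drops from a triple to a double bond. As drawn, from left to right, this step is a 1,3-dipolar cycloaddition of a diazo compound to an alkyne.

The forecaster reasoned that the diazo partner was a nucleophile that preferred electron-poor alkynes. It reasoned that this alkyne carried only alkyl groups and offered a poor orbital match. The forecaster expected a barrier above that of an activated alkyne. It judged that the isopropyl group beside C3 would add some cost at the transition state, and it thought the small diazo partner would ease that cost. For the whole step the forecaster argued that the sigma bonds gained would outweigh the weak pi bonds lost. The ring of five atoms should cost little, and the alkyl groups should add little.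

For everything that comes next, the level is ωB97M-V/def2-TZVP//B3LYP-D3(BJ)/def2-SVP in the gas phase, the energies are given in electronic energy and a barrier is counted from the separated molecules, unless something else is named. The calculation gives a barrier of 19.6 kcal/mol in electronic energy above the separated molecules at ωB97M-V/def2-TZVP//B3LYP-D3(BJ)/def2-SVP in the gas phase. On the height of this climb, the blind forecast of 22.0 kcal/mol for the barrier in electronic energy above the separated molecules at ωB97M-V/def2-TZVP//B3LYP-D3(BJ)/def2-SVP in the gas phase was 2.4 kcal/mol too high.

The first choice is the starting point of the count, and the complex of the two partners offers a second one. From there the saddle point has a barrier of 23.3 kcal/mol in electronic energy above the complex of the two partners at ωB97M-V/def2-TZVP//B3LYP-D3(BJ)/def2-SVP in the gas phase. Counted from the complex of the two partners the barrier in electronic energy at B3LYP-D3(BJ)/def2-SVP in the gas phase is 4.8 kcal/mol higher than counted from the separated molecules. One caution: in a basis of this size each partner borrows the other's basis functions once the two are close, which lowers the complex and the transition state by a few kcal/mol against the separated molecules (basis-set superposition).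

The level of theory is the second choice. With the saddle point and the minima on both sides kept as optimised at B3LYP-D3(BJ)/def2-SVP, the barrier in electronic energy above the separated molecules in the gas phase comes to 16.2 kcal/mol at B3LYP-D3(BJ)/def2-SVP, 14.4 kcal/mol at B3LYP-D3(BJ)/6-31G(d), 17.7 kcal/mol at M06-2X/6-31G(d), 19.9 kcal/mol at ωB97X-D/6-311+G(d,p) and 19.6 kcal/mol at ωB97M-V/def2-TZVP. Keeping the functional and changing the basis, with B3LYP-D3(BJ)/def2-SVP as the reference, B3LYP-D3(BJ)/6-31G(d)//B3LYP-D3(BJ)/def2-SVP gives a barrier, counted from the separated molecules, that is 1.8 kcal/mol lower, in electronic energy in the gas phase. Next, with B3LYP-D3(BJ)/def2-SVP as the reference, M06-2X/6-31G(d)//B3LYP-D3(BJ)/def2-SVP gives a barrier, counted from the separated molecules, that is 1.5 kcal/mol higher, in electronic energy in the gas phase. Finally, with B3LYP-D3(BJ)/def2-SVP as the reference, ωB97X-D/6-311+G(d,p)//B3LYP-D3(BJ)/def2-SVP gives a barrier, counted from the separated molecules, that is 3.7 kcal/mol higher, in electronic energy in the gas phase.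

The step ends at the ring `CC1=C(C(C)C)CN=N1`. The computed path has a reaction energy that comes to -50.8 kcal/mol in electronic energy between the minima at the two ends of the path at ωB97M-V/def2-TZVP//B3LYP-D3(BJ)/def2-SVP in the gas phase. The geometry's own level has a reaction energy that comes to -47.1 kcal/mol in electronic energy between the minima at the two ends of the path at B3LYP-D3(BJ)/def2-SVP in the gas phase. The step also has a reaction energy that comes to -55.9 kcal/mol in electronic energy between the separate, relaxed molecules of the two sides at ωB97M-V/def2-TZVP//B3LYP-D3(BJ)/def2-SVP in the gas phase. The blind forecast of -50.0 kcal/mol for the reaction energy in electronic energy between the separate, relaxed molecules of the two sides at ωB97M-V/def2-TZVP//B3LYP-D3(BJ)/def2-SVP in the gas phase was 5.9 kcal/mol too high.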